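Bonds to make and break in this step, `[H]/N=[C:9](\[CH:4]=O)[CH2:8][C:3](=O)CC>>N=[C:9]=[CH2:8].CC[C:3](=O)[CH:4]=O`: C3-C4 forms, C8-C3 breaks, C9-C4 breaks. What is called its class here: steps of two public data sets, computed anew, whose bonds form, break and change in order between the same elements and in the same pattern as this one's.

Now the atoms, as drawn. The reactant `[H]/N=[C:9](\[CH:4]=O)[CH2:8][C:3](=O)CC` is one open chain. C9 is an imine carbon: it has a double bond to a nitrogen that bears one hydrogen, plus single bonds to C8 and C4. C4 is an aldehyde carbon, with its oxygen and its one hydrogen, and the whole formyl group hangs directly on C9. C8 is a methylene group, the link between C9 and C3. C3 is a ketone carbon, and its other substituent, beside C8, is an ethyl group.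

One molecule goes in and two come out. The formyl carbon C4 passes from C9 to C3, and C3 parts from C8, all in the same step. At the saddle point the reacting atoms C3, C4, C8 and C9 form a ring of four atoms. No hydrogen changes its atom in the drawing: C8 keeps both of its hydrogens, C4 its one, and the nitrogen its own.

C8-C9 rises to a double bond. C9 now bears two double bonds, one to C8 and one to nitrogen, in the ketenimine `[CH2:8]=[C:9]=N`, with C8 as its methylene end. The new C3-C4 bond joins the ketone carbon directly to the aldehyde carbon in `CC[C:3](=O)[CH:4]=O`, a dicarbonyl with the ethyl group still on C3.

Geometries from B3LYP-D3(BJ)/def2-SVP; on them electronic energies in the gas phase, barriers from the minimum at the reactant end of the path. 82.6 kcal/mol at M06-2X/def2-TZVP, 83.9 kcal/mol at ωB97M-V/def2-TZVP: this step's barrier moves by +1.3 kcal/mol between the two. The 413 steps of its class computed alike show +0.6 kcal/mol in the median for that change, eight of ten between -0.9 kcal/mol and +1.7 kcal/mol: this step lies inside that span. The barrier at M06-2X/def2-TZVP with the class's median added came within 1.5 kcal/mol of the barrier at ωB97M-V/def2-TZVP in eight of ten or more of these steps: allow for as much on a next step of the class. For this step the sum is 83.2 kcal/mol and the barrier at ωB97M-V/def2-TZVP 83.9 kcal/mol: 0.7 kcal/mol apart, within the allowance; with nothing added the two barriers lie 1.3 kcal/mol apart; this step is itself among the 413 steps counted.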